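Bonds to make and break in `CN=[C:2]=[N:9]c1ccccc1Cl.C[C:7](=[O:5])[OH:3]>>C/N=[C:2](/[NH:9]c1ccccc1Cl)[O:5][C:7](C)=[O:3]`: N9-H3 and C2-O5 form, O3-H3 breaks. So H3 leaves O3 of the acid and goes onto N9, the carbodiimide nitrogen that carries the chlorinated aryl ring, and O5, the carbonyl oxygen of the acid, goes onto the central carbon C2. The drawing also changes bonds that stay in place. C7-O3 rises to a double bond. O5-C7 drops to a single bond, and N9-C2 drops to a single bond. The two acid oxygens swap roles: O3, which carried the hydrogen, ends as the carbonyl oxygen, and O5 ends as the oxygen linking C7 to C2. The nitrogen with the methyl group keeps its double bond to carbon in the drawing.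

The step drawn here, read from left to right, is an addition of a carboxylic acid to a carbodiimide over a ring of six, giving the O-acylisourea.

Now the open questions. How high does the saddle point of this step stand? Which number do I write down when somebody asks for "the barrier"? Does that number stay put when the structures stay and the energy recipe changes? And what does a continuum medium do to it?

To keep the numbers straight, energies are given in electronic energy at ωB97M-V/def2-TZVP//B3LYP-D3(BJ)/def2-SVP in the gas phase, unless something else is named, and a barrier is counted from the separated molecules. On that footing the step has a 9.9 kcal/mol barrier in electronic energy above the separated molecules at ωB97M-V/def2-TZVP//B3LYP-D3(BJ)/def2-SVP in the gas phase.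

Next comes the level of theory. The structures stay as they are and only the energy recipe changes. With the saddle point and the minima on both sides kept as optimised at B3LYP-D3(BJ)/def2-SVP, the barrier in electronic energy above the separated molecules in the gas phase comes to 5.3 kcal/mol at B3LYP-D3(BJ)/def2-SVP, 11.2 kcal/mol at B3LYP/6-31G(d), 9.9 kcal/mol at B3LYP-D3(BJ)/def2-TZVP, 12.0 kcal/mol at M06-2X/def2-TZVP and 9.9 kcal/mol at ωB97M-V/def2-TZVP.

The reference for the shifts is the level the geometries came from, and there are three shifts to note down. Going from B3LYP-D3(BJ)/def2-SVP to B3LYP/6-31G(d)//B3LYP-D3(BJ)/def2-SVP, in electronic energy in the gas phase, raises the barrier, counted from the separated molecules, by 5.9 kcal/mol. Next, going from B3LYP-D3(BJ)/def2-SVP to B3LYP-D3(BJ)/def2-TZVP//B3LYP-D3(BJ)/def2-SVP, in electronic energy in the gas phase, raises the barrier, counted from the separated molecules, by 4.6 kcal/mol. The third entry in this row: going from B3LYP-D3(BJ)/def2-SVP to M06-2X/def2-TZVP//B3LYP-D3(BJ)/def2-SVP, in electronic energy in the gas phase, raises the barrier, counted from the separated molecules, by 6.7 kcal/mol.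

Then the medium, the last thing varied here, with four continuum settings to go through. Starting with the first solvent, going from the gas phase to a conductor-like polarizable continuum model of acetonitrile at B3LYP-D3(BJ)/def2-SVP, in electronic energy, raises the barrier, counted from the separated molecules, by 3.8 kcal/mol. With the second model of that solvent, going from the gas phase to the SMD (solvation model based on density) continuum model of acetonitrile at B3LYP-D3(BJ)/def2-SVP, in electronic energy, raises the barrier, counted from the separated molecules, by 4.6 kcal/mol. Switching solvent, going from the gas phase to a conductor-like polarizable continuum model of toluene at B3LYP-D3(BJ)/def2-SVP, in electronic energy, raises the barrier, counted from the separated molecules, by 2.1 kcal/mol. And with the second model once more, going from the gas phase to the SMD (solvation model based on density) continuum model of toluene at B3LYP-D3(BJ)/def2-SVP, in electronic energy, raises the barrier, counted from the separated molecules, by 3.3 kcal/mol.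

Where does the step lead?

The path has a reaction energy in electronic energy between the minima at the two ends of the path at B3LYP-D3(BJ)/def2-SVP in the gas phase that comes to -1.4 kcal/mol.

The step shows a reaction energy in electronic energy between the minima at the two ends of the path at ωB97M-V/def2-TZVP//B3LYP-D3(BJ)/def2-SVP in the gas phase that comes to -4.5 kcal/mol.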